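`CN(C)C(=O)C[C@:3]1([O:6]C)[N:9]=[N:4]1`

The bonds to watch are C3-N9 and C3-N4 in `CN(C)C(=O)C[C@:3]1([O:6]C)[N:9]=[N:4]1>>CN(C)C(=O)C[C:3][O:6]C.[N:9]#[N:4]`. Both break, and the drawing shows none forming. On the left, a three-membered ring holds a nitrogen-nitrogen double bond, and its carbon also carries a methoxy group and a methylene that leads to the dimethylamide group. N9-N4 is drawn double on the left and triple on the right, where it leaves as a free molecule. On the right, C3 holds only O6 and the methylene carbon.

The step drawn here, read from left to right, is a loss of dinitrogen from a diazirine to a carbene.

A chemist planning around this compound wants one figure for the climb to the saddle point, and wants to know how firm that figure is. How high is the climb? Does it stay put when the method changes and the structures do not? Does a surrounding solvent move it? And where does the step end?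

A barrier needs its basis stated. Throughout, energies are given in electronic energy at ωB97M-V/def2-TZVP//B3LYP-D3(BJ)/def2-SVP in the gas phase, unless something else is named, and a barrier is counted from the reactant at its lowest located minimum.

For the step as drawn, the calculation gives a 30.2 kcal/mol barrier in electronic energy above the reactant at its lowest located minimum at ωB97M-V/def2-TZVP//B3LYP-D3(BJ)/def2-SVP in the gas phase.

What happens when only the method changes? Keeping the structures of the saddle point and of the minima on both sides as B3LYP-D3(BJ)/def2-SVP gave them, the barrier in electronic energy above the reactant at its lowest located minimum in the gas phase is 28.7 kcal/mol at B3LYP-D3(BJ)/def2-SVP, 32.3 kcal/mol at M06-2X/def2-TZVP, 35.3 kcal/mol at ωB97X-D/def2-SVP and 30.2 kcal/mol at ωB97M-V/def2-TZVP.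

Two of these changes belong in the notebook as shifts from the starting method. Going from B3LYP-D3(BJ)/def2-SVP to M06-2X/def2-TZVP//B3LYP-D3(BJ)/def2-SVP, in electronic energy in the gas phase, raises the barrier, counted from the reactant at its lowest located minimum, by 3.6 kcal/mol. Likewise, going from B3LYP-D3(BJ)/def2-SVP to ωB97X-D/def2-SVP//B3LYP-D3(BJ)/def2-SVP, in electronic energy in the gas phase, raises the barrier, counted from the reactant at its lowest located minimum, by 6.6 kcal/mol.

That leaves the solvent question. Two solvents are tried, each with two continuum models. Going from the gas phase to a conductor-like polarizable continuum model of acetonitrile at B3LYP-D3(BJ)/def2-SVP, in electronic energy, moves the barrier, counted from the reactant at its lowest located minimum, by 0.9 kcal/mol, which counts as about the same. With the second model, going from the gas phase to the SMD (solvation model based on density) continuum model of acetonitrile at B3LYP-D3(BJ)/def2-SVP, in electronic energy, moves the barrier, counted from the reactant at its lowest located minimum, by 0.7 kcal/mol, which counts as about the same.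

The other solvent gets the same treatment. Going from the gas phase to a conductor-like polarizable continuum model of toluene at B3LYP-D3(BJ)/def2-SVP, in electronic energy, moves the barrier, counted from the reactant at its lowest located minimum, by 0.4 kcal/mol, which counts as about the same. With its second model, going from the gas phase to the SMD (solvation model based on density) continuum model of toluene at B3LYP-D3(BJ)/def2-SVP, in electronic energy, moves the barrier, counted from the reactant at its lowest located minimum, by 0.6 kcal/mol, which counts as about the same.

Now for where the step leads. The step ends with a -7.6 kcal/mol reaction energy in electronic energy between the minima at the two ends of the path at ωB97M-V/def2-TZVP//B3LYP-D3(BJ)/def2-SVP in the gas phase. The starting method shows a -3.9 kcal/mol reaction energy in electronic energy between the minima at the two ends of the path at B3LYP-D3(BJ)/def2-SVP in the gas phase.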